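`C1COC([C:1]2=[CH:6][CH:3]=[CH:4][CH2:8][S:7]2)O1`

A: C1 carries a dioxolane ring, bonded through its acetal carbon, and C1 is also bonded to S7 and double-bonded to C6. On its other side S7 is bonded to C8, a methylene, and C8 is bonded to C4. The sulfur sits in a six-membered ring.

B: And the step as drawn?

A: Here it is: `C1COC([C:1]2=[CH:6][CH:3]=[CH:4][CH2:8][S:7]2)O1>>C1COC([C:1](=[S:7])/[CH:6]=[CH:3]\[CH:4]=[CH2:8])O1`.

A: As drawn, from left to right, this step is a six-electron ring opening of a 2H-thiopyran, in which the bond from sulfur to the saturated ring carbon breaks, to an open-chain thiocarbonyl compound with a cis middle double bond.

B: Which bonds does the drawing change?

A: S7-C8 breaks. S7-C1 rises to a double bond, and so do C3-C6 and C8-C4. C4-C3 and C6-C1 drop to single bonds.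

B: What would one expect from the structures alone?

A: The forecaster reasoned that the electrons of the diene should shift in one reorganisation as S7-C8 stretches. The forecaster concluded that the path would run in one stage through a single transition state, with no intermediate. The forecaster argued that the product should lie above the reactant, since a carbon-sulfur double bond should be weak and the open chain should gain only modest conjugation. It reasoned that the transition state should therefore resemble the product and be late.

B: And the barrier?

A: The forecaster expected a barrier above those of lighter analogues, since a carbon-sulfur double bond should be poor compensation.

B: Then let us follow the path.

A: Throughout, energies are given in electronic energy at B3LYP-D3(BJ)/def2-SVP in the gas phase and a barrier is counted from the minimum at the reactant end of the path, unless something else is named. For the bonds, by bond order is meant the Wiberg bond order in the IAO basis, by charge the IAO charge.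

B: Where does S7-C8 stand partway up?

A: The point at 28% of the stretch of the path in which the bonds change has an electronic energy at B3LYP-D3(BJ)/def2-SVP in the gas phase of 17.2 kcal/mol above the minimum at the reactant end of the path, with 2.18 Å for S7-C8 (bond order 0.81).

B: Where does the transition state lie?

A: The transition state is reached at 71% of the stretch of the path in which the bonds change.

B: How high is it?

A: The calculation gives a barrier of 34.1 kcal/mol above the minimum at the reactant end of the path, in electronic energy at ωB97M-V/def2-TZVP//B3LYP-D3(BJ)/def2-SVP in the gas phase. The path itself has a barrier of 25.7 kcal/mol above the minimum at the reactant end of the path, in electronic energy at B3LYP-D3(BJ)/def2-SVP in the gas phase. The blind forecast of 30.0 kcal/mol for the barrier in electronic energy above the minimum at the reactant end of the path at B3LYP-D3(BJ)/def2-SVP in the gas phase lies 4.3 kcal/mol over the calculated value.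

B: And its place on the path?

A: On that point, the blind forecast that the transition state would be late holds: early or late is judged here by the bond order: the breaking bond has come 74% of its way at the transition state (early under 40%, late over 60%), which makes it late; the place on the way, in per cent of the stretch, is a second measure.

B: What of the shape of the whole path?

A: The blind forecast that the path would run in one stage holds: along the path the bonds change in one stage.

B: How does S7-C8 stand at the next point?

A: The point at 75% of the stretch of the path in which the bonds change has an electronic energy at B3LYP-D3(BJ)/def2-SVP in the gas phase of 25.7 kcal/mol above the minimum at the reactant end of the path, with 2.65 Å for S7-C8 (bond order 0.27). At 75% of that stretch the path is not yet at its end: the energy there lies 4.5 kcal/mol above the minimum at the product end of the path. The step has a 21.2 kcal/mol reaction energy between the minima at the two ends of the path, in electronic energy at B3LYP-D3(BJ)/def2-SVP in the gas phase. With the geometries unchanged, a better level, ωB97M-V/def2-TZVP, gives this step a reaction energy of +28.2 kcal/mol.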